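Bonds to make and break in `CC(=O)[C:4]#[N+:5][O-:2].CCS[CH:1]=[CH2:3]>>CCS[C@H:1]1[C:4](C(C)=O)=[N:5][O:2][CH2:3]1`: C4-C1 forms and O2-C3 forms, two new bonds. C1-C3 drops to a single bond and C4-N5 drops to a double bond. N5-O2 is drawn single on both sides. Nothing is severed outright, and no hydrogen moves.

Note to self, on the left-hand partner: it is a nitrile oxide with an acetyl group on carbon. Reading along it gives the ketone carbon, C4, N5, O2, with C4 triply bonded to N5, a formal plus on N5 and a formal minus on O2. So the chain has two ends that can take up new bonds, C4 and O2, with N5 between them. The other partner is ethyl vinyl sulfide: sulfur carries the ethyl group and sits on C1, and C1 is double-bonded to C3, the methylene end.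

Now pair the ends as drawn. C4 goes to C1, the sulfur-bearing carbon, and O2 goes to C3, the methylene end. Walking round the product gives C1, C4, N5, O2, C3 and back to C1, a five-membered ring. The acetyl group stays on C4 and the ethylthio group stays on C1, so the two groups end up on neighbouring ring atoms. Both formal charges are gone in the product, and C1, with its one hydrogen, is a stereocentre as drawn.

Atom by atom: C4 starts with two neighbours and ends with three. O2 starts with one neighbour and ends with two. C1 and C3 keep their hydrogens, and each takes on one new neighbour. The ketone and the ethyl group stand outside the ring, and none of their bonds is among those that change.

At the saddle point of this step the reacting atoms form a ring of five atoms: C4, N5, O2, C3 and C1. How high is the pass to it?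

No structure was relaxed in a solvent: each number there rests on single points at the gas-phase geometries and is set against the gas phase; energies are electronic, at B3LYP-D3(BJ)/def2-SVP, the barrier counted from the complex of the two partners; 0.5 kcal/mol or less counts as about the same.

For this ring closure the calculation finds a barrier of 16.9 kcal/mol in the gas phase.

With the conductor-like model, acetonitrile lowers the barrier by 0.5 kcal/mol; toluene lowers it by 0.2 kcal/mol: both count as about the same as in the gas phase.

With SMD, acetonitrile lowers the barrier by 0.4 kcal/mol; toluene raises it by 0.3 kcal/mol: both count as about the same as in the gas phase.

Which of the two continuum models is used, the conductor-like one or SMD, moves the barrier by no more than 0.5 kcal/mol for either solvent.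

The charges are IAO charges.

The labelled atoms are C4, N5 and O2 of the nitrile oxide and C1 and C3 of the vinyl sulfide: at them C4-C1 and O2-C3 form, C1-C3 drops to a single bond and C4-N5 drops to a double bond.

The labelled atoms bear 0.23 e less charge, whatever its sign, at the transition state than at the reactant end of the path.

Take 100 steps computed alike whose labelled atoms bear over 0.10 e less charge, signs aside, at the transition state: acetonitrile in the conductor-like model lowers the barrier in 31 of them, leaves it about the same in 36 and raises it in 33; this step is among the 36 with about the same barrier; in SMD acetonitrile leaves this step's barrier about the same.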